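The bonds to be made and broken stand in the drawing `CN(C)[C:7](=[CH2:6])[CH2:5][Se@:4](C)=[O:1]>>CN(C)[C:7]([CH2:6][O:1][Se:4]C)=[CH2:5]`: C6-O1 forms and C5-Se4 breaks. The step drawn here, read from left to right, is a [2,3]-sigmatropic rearrangement of an allylic sulfoxide or selenoxide (the Mislow-Evans type). The reactant is an allylic selenoxide: Se4 carries a methyl group, a double bond to O1 and a single bond to the methylene carbon C5, and it is drawn as a stereocentre. C5 is joined to C7, which bears a dimethylamino group and a double bond to the terminal methylene carbon C6. The product has O1 between C6 and Se4, and Se4 is bonded to O1 and its methyl group alone. C7-C5 rises to a double bond, C6-C7 drops to a single bond and Se4-O1 drops to a single bond. At the saddle point O1, Se4, C5, C7 and C6 form a ring of five atoms. The zero of every barrier is the reactant at its lowest located minimum; a solvent model enters by single points alone, on the geometries optimised in the gas phase; barriers are told in electronic energy, at B3LYP-D3(BJ)/def2-SVP. This step's barrier is 13.0 kcal/mol in the gas phase and 16.8 kcal/mol in a conductor-like polarizable continuum model of acetonitrile: a change of +3.8 kcal/mol. Among the steps counted for the class, 157 in all, the median shift of the barrier is +2.8 kcal/mol; eight of ten lie between +1.9 kcal/mol and +3.4 kcal/mol; this step is one of the counted; it lies above that span. For a further step that belongs to this class, the class's rule gives that step's barrier in the conductor-like model of acetonitrile as the one in the gas phase plus 2.8 kcal/mol, plus or minus 0.9 kcal/mol (so far does the span reach from its median); the margin takes up the spread of the shift: how near a continuum model comes to a real solvent is another matter. With this step's own numbers the rule reads 13.0 kcal/mol plus 2.8 kcal/mol, or 15.8 kcal/mol, and the calculation in the conductor-like model of acetonitrile has 16.8 kcal/mol, a distance of 1.0 kcal/mol, outside the margin; without the 2.8 kcal/mol of the rule the gap is 3.8 kcal/mol. B3LYP-D3(BJ)/def2-SVP puts this step's gas-phase barrier too low: on the same geometries ωB97M-V/def2-TZVP gives 22.3 kcal/mol.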